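`O=[c:6]1[o:1][n:3][c:5]([CH2:9]CC2CCC2)[o:2]1>>O=[C:6]=[O:1].C1CC(C[CH2:9][N:3]=[C:5]=[O:2])C1`

`O=[c:6]1[o:1][n:3][c:5]([CH2:9]CC(F)(F)F)[o:2]1>>O=[C:6]=[O:1].FC(F)(F)C[CH2:9][N:3]=[C:5]=[O:2]`

One class holds both reactions shown: taken from left to right as drawn, either one is a loss of carbon dioxide from a dioxazolone to an isocyanate (the Lossen type).

The cyclobutyl member and the trifluoromethyl member share the same reacting core. On the left-hand side of each stands one molecule: a five-membered ring of C6, O1, N3, C5 and O2, with a carbonyl oxygen on C6 and a side chain on C5 that begins at the methylene carbon C9. On the right-hand side of each stand two molecules: carbon dioxide, made up of C6, O1 and the carbonyl oxygen, and an isocyanate in which C9 carries N3, N3 carries C5, and C5 carries O2. The ring is gone. C9-N3 is the new bond, so the side chain now stands on nitrogen. C9-C5, N3-O1 and C6-O2 are lost. C5-O2 and O1-C6 each rise to a double bond.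

The one changed group is at the end of the chain: a cyclobutyl ring in the cyclobutyl member, a trifluoromethyl group in the trifluoromethyl member. On the left-hand side it is bonded to the methylene carbon next to C9, so one carbon lies between the group and C9. It stands on no atom whose bonds change. On the right-hand side the same methylene carbon links it to C9.

One definition serves both members: right-hand side less left-hand side, taken between the separate, relaxed molecules of the two sides; the reaction energies compared come from the single level B3LYP-D3(BJ)/def2-SVP, for the gas phase; the same structures, optimised at B3LYP-D3(BJ)/def2-SVP, are used for both kinds of energy, and the harmonic frequencies come from that level; lower means more negative or less positive, and a lower member is named only where the two differ by more than 1.0 kcal/mol; free energy is meant at 298.15 K, with each molecule as an ideal gas at 1 atm; two product molecules have more free motion than the one reactant had, and only the free energy counts that gain of entropy.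

The cyclobutyl member has a reaction energy of -38.1 kcal/mol in electronic energy, the trifluoromethyl member one of -39.4 kcal/mol: a difference of 1.3 kcal/mol, and the trifluoromethyl member lies lower.

The cyclobutyl member's reaction energy in free energy amounts to -52.8 kcal/mol, the trifluoromethyl member's to -53.4 kcal/mol; neither is named as the lower, since 0.6 kcal/mol is too close to call.

Run the trifluoromethyl member's reaction forwards and the cyclobutyl member's backwards, on paper: the energy of that exchange is the trifluoromethyl member's reaction energy less the cyclobutyl member's.

On going from electronic energy to free energy the reaction energy of the cyclobutyl member shifts by -14.7 kcal/mol, the one of the trifluoromethyl member by -14.0 kcal/mol; the difference was -1.3 kcal/mol and becomes -0.6 kcal/mol: a change of 0.7 kcal/mol.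

In this class, where 269 pairs of 190 reactions are counted, signs aside, the median is 14.1 kcal/mol for a reaction energy's shift and 0.3 kcal/mol for a difference's change, and 0.6 kcal/mol bounds the change in eight pairs out of ten; of 104 pairs with a lower member in electronic energy, that member is still the lower in free energy in 93, the other one in none, and the call is too close in 11; this pair was itself counted.

For one more pair from the class, estimate the difference in free energy by the one in electronic energy; eight times out of ten the two lie within 0.6 kcal/mol; in 93 of the 104 ranked pairs the lower member stays the same; single reaction energies are shifted at least twice as much, 14.1 kcal/mol against 0.3 kcal/mol in the median; the accuracy of the harmonic treatment is not what these counts test.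

The rule, applied to this pair, misses by 0.7 kcal/mol, outside the 0.6 kcal/mol allowed; and a ranking is possible in electronic energy (the trifluoromethyl member lower) but not in free energy.

How often such an estimate holds was counted on some computed cases of the class; for further cases it may hold less often.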